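In `CC(C)C/[CH:6]=[CH:1]\[CH2:9][N:5]=[N+:3]=[N-:8]>>CC(C)C[C@@H:6]([CH:1]=[CH2:9])[N:8]=[N+:3]=[N-:5]`, N8-C6 has to be made and N5-C9 has to be broken. I read the two ends in turn. On the left, the azide chain N5, N3, N8 hangs from the methylene carbon C9 through N5, and the isobutyl group stands on C6, one end of the double bond to C1. On the right, the same chain hangs from C6 through N8, N5 is the free end of the chain, and C9 is the methylene end of a vinyl group. C9-C1 rises to a double bond, and C1-C6 drops to a single bond. Carbon C6 ends up with four different groups on it, drawn as one mirror form.

As drawn, from left to right, this step is a [3,3]-sigmatropic shift of an allylic azide (Winstein rearrangement).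

That leaves me with some plain questions. How high is the climb to the saddle point between these two ends? From which point is it counted? How far does the figure move when the method changes, and how far when a solvent is added? Where does the step end up?

A barrier is only useful to me with its terms attached. What follows is electronic energy at ωB97M-V/def2-TZVP on geometries from B3LYP-D3(BJ)/def2-SVP in the gas phase, with each barrier counted from the reactant at its lowest located minimum, wherever nothing else is named. On those terms, the calculation gives a barrier of 27.0 kcal/mol at ωB97M-V/def2-TZVP//B3LYP-D3(BJ)/def2-SVP in the gas phase, in electronic energy, above the reactant at its lowest located minimum.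

The count can begin elsewhere too. The minimum at the reactant end of the path is a starting point of its own, and from that minimum the climb comes to a barrier of 27.0 kcal/mol at ωB97M-V/def2-TZVP//B3LYP-D3(BJ)/def2-SVP in the gas phase, in electronic energy, above the minimum at the reactant end of the path.

Now I hold the structures still and swap the method. Keeping the structures of the saddle point and of the minima on both sides as B3LYP-D3(BJ)/def2-SVP gave them, the barrier in electronic energy above the reactant at its lowest located minimum in the gas phase is 24.6 kcal/mol at B3LYP-D3(BJ)/def2-SVP, 24.0 kcal/mol at B3LYP/6-31G(d), 21.6 kcal/mol at B3LYP-D3(BJ)/6-31G(d), 27.8 kcal/mol at PBE0-D3(BJ)/def2-SVP and 27.0 kcal/mol at ωB97M-V/def2-TZVP. I then read these against the method that made the geometries. Taking them in turn, going from B3LYP-D3(BJ)/def2-SVP to B3LYP/6-31G(d)//B3LYP-D3(BJ)/def2-SVP, in electronic energy in the gas phase, moves the barrier, counted from the reactant at its lowest located minimum, by 0.6 kcal/mol: the two values count as about the same. Next, going from B3LYP-D3(BJ)/def2-SVP to B3LYP-D3(BJ)/6-31G(d)//B3LYP-D3(BJ)/def2-SVP, in electronic energy in the gas phase, lowers the barrier, counted from the reactant at its lowest located minimum, by 3.0 kcal/mol. Then, going from B3LYP-D3(BJ)/def2-SVP to PBE0-D3(BJ)/def2-SVP//B3LYP-D3(BJ)/def2-SVP, in electronic energy in the gas phase, raises the barrier, counted from the reactant at its lowest located minimum, by 3.2 kcal/mol.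

Solvent comes last, with two continuum models for each of two solvents. For the first solvent, going from the gas phase to a conductor-like polarizable continuum model of acetonitrile at B3LYP-D3(BJ)/def2-SVP, in electronic energy, lowers the barrier, counted from the reactant at its lowest located minimum, by 1.8 kcal/mol. With its second model, going from the gas phase to the SMD (solvation model based on density) continuum model of acetonitrile at B3LYP-D3(BJ)/def2-SVP, in electronic energy, lowers the barrier, counted from the reactant at its lowest located minimum, by 1.8 kcal/mol. Turning to the other solvent, going from the gas phase to a conductor-like polarizable continuum model of toluene at B3LYP-D3(BJ)/def2-SVP, in electronic energy, moves the barrier, counted from the reactant at its lowest located minimum, by 1.0 kcal/mol: the two values count as about the same. With its second model, going from the gas phase to the SMD (solvation model based on density) continuum model of toluene at B3LYP-D3(BJ)/def2-SVP, in electronic energy, moves the barrier, counted from the reactant at its lowest located minimum, by 0.8 kcal/mol: the two values count as about the same.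

That leaves the destination of the step. The step has a reaction energy of 2.9 kcal/mol at B3LYP-D3(BJ)/def2-SVP in the gas phase, in electronic energy, between the minima at the two ends of the path. It also has a reaction energy of 2.3 kcal/mol at ωB97M-V/def2-TZVP//B3LYP-D3(BJ)/def2-SVP in the gas phase, in electronic energy, between the minima at the two ends of the path.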